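`O=[N+]([O-])c1ccc([CH2:5]/[CH:6]=[CH:8]\[CH:7]=[CH:11]/[CH:9]=[CH2:3])cc1>>O=[N+]([O-])c1ccc(/[CH:5]=[CH:6]/[CH:8]=[CH:7]\[CH:11]=[CH:9]/[CH3:3])cc1`

`C1CC([CH2:5]/[CH:6]=[CH:8]\[CH:7]=[CH:11]/[CH:9]=[CH2:3])C1>>C1CC(/[CH:5]=[CH:6]/[CH:8]=[CH:7]\[CH:11]=[CH:9]/[CH3:3])C1`

The two reactions shown share their class: either one, taken from left to right as drawn, is a [1,7]-sigmatropic hydrogen shift.

The 4-nitrophenyl member and the cyclobutyl member share one open chain of seven carbon atoms, in the order C5, C6, C8, C7, C11, C9, C3. On the left-hand side of each, C5 is a saturated carbon that carries H5 and one further group, C3 is a terminal methylene carbon, and three carbon-carbon double bonds alternate with single bonds from C6 to C3. On the right-hand side of each, C3 is the carbon of a terminal methyl group and C5 is an alkene carbon. The bond changes are the same for both members. H5-C3 forms and H5-C5 breaks. C5-C6 rises to a double bond, C8-C7 rises to a double bond, and C11-C9 rises to a double bond. C6-C8 drops to a single bond, C7-C11 drops to a single bond, and C9-C3 drops to a single bond. The one group changed from member to member is the substituent on C5: a benzene ring with a nitro group para to C5 in the 4-nitrophenyl member, and a four-membered carbon ring joined through one ring carbon in the cyclobutyl member. On both sides of each reaction, this group sits directly on C5, an atom whose bonds change. The nitro group of the 4-nitrophenyl member stands further off, at the far end of the benzene ring.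

Both reaction energies are defined alike: the difference between the reactant and the product, each at its lowest located minimum, with the left-hand side subtracted; lower means further towards the negative; at 1.0 kcal/mol or less apart, two reaction energies are too close to call; the structures of reactants and products were optimised once, at B3LYP-D3(BJ)/def2-SVP, and both levels use them; neither the kind of energy nor the medium changes: each number is an electronic reaction energy in the gas phase. The reaction energies at B3LYP-D3(BJ)/def2-SVP are -8.1 kcal/mol (the 4-nitrophenyl member) and -3.4 kcal/mol (the cyclobutyl member); the two differ by 4.7 kcal/mol, with the 4-nitrophenyl member the lower. Taken at ωB97M-V/def2-TZVP, the reaction energy is -4.6 kcal/mol in the 4-nitrophenyl member's case and -2.7 kcal/mol in the cyclobutyl member's: a difference of 1.9 kcal/mol, and the 4-nitrophenyl member lies lower. The difference, the cyclobutyl member's reaction energy less the 4-nitrophenyl member's, is itself a reaction energy: that of a formal exchange, the cyclobutyl member's reaction run forwards and the 4-nitrophenyl member's run backwards. Between B3LYP-D3(BJ)/def2-SVP and ωB97M-V/def2-TZVP the shifts in reaction energy are +3.5 kcal/mol for the 4-nitrophenyl member, +0.7 kcal/mol for the cyclobutyl member; the difference reads +4.7 kcal/mol at B3LYP-D3(BJ)/def2-SVP and +1.9 kcal/mol at ωB97M-V/def2-TZVP and so changes by 2.8 kcal/mol. For this class the count runs over 164 pairs, which draw on 66 reactions: one reaction energy shifts by 0.7 kcal/mol and a pair's difference by 1.2 kcal/mol (median sizes); in eight pairs out of ten the difference changes by 2.3 kcal/mol at most; ranking is possible at B3LYP-D3(BJ)/def2-SVP for 96 pairs: at ωB97M-V/def2-TZVP the ranking comes out the same in 80, opposite in none, too close to call in 16; this pair was itself counted. If the pair is a new one of this class, the difference at B3LYP-D3(BJ)/def2-SVP serves as the estimate at ωB97M-V/def2-TZVP, to within 2.3 kcal/mol eight times out of ten; the ranking is kept in 80 of 96 ranked pairs; in this class one reaction energy alone shifts no more than a difference changes: 0.7 kcal/mol against 1.2 kcal/mol in the median; the counts compare one setting with the other and give no verdict on either level. Held against that rule, this pair's difference changes by 2.8 kcal/mol, outside the rule's 2.3 kcal/mol; at B3LYP-D3(BJ)/def2-SVP as at ωB97M-V/def2-TZVP, the lower reaction energy belongs to the 4-nitrophenyl member.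

How often such an estimate holds was counted on some computed cases of the class; for further cases it may hold less often.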